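When `N#CC#[N+][O-]` meets `C/C=C\OC`, which carbon of the double bond ends up on the oxygen?

Start with the atoms in play. In `N#C[C:5]#[N+:2][O-:4]` you have a chain of three atoms, C5, N2 and O4, with a cyano group on C5, a formal plus charge on N2 and a formal minus charge on O4. In `CO/[CH:9]=[CH:3]\C` you have the double bond C9-C3, with a methoxy group on C9 and a methyl group on C3. Both ends of the chain have to find a carbon of that double bond. How many ways can that go? Two.

Write down the new bonds of each path before anything else. On the methoxy-bearing carbon at carbon path, C5-C9 forms and O4-C3 forms, and the product is `CO[C@@H:9]1[C:5](C#N)=[N:2][O:4][C@@H:3]1C`. On the methoxy-bearing carbon at oxygen path, C5-C3 forms and O4-C9 forms, and the product is `CO[C@H:9]1[O:4][N:2]=[C:5](C#N)[C@H:3]1C`. What do the two have in common? Each product ring holds the same five atoms, and in each C9-C3 drops to a single bond and C5-N2 to a double bond. In what do they differ? C3, with its methyl group, is bonded to O4 in the one product and to C5 in the other. At each transition state the reacting atoms form a ring of five atoms.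

Two questions now stand open. How far have the new bonds come at each transition state? And how high is each barrier?

One note on terms before you look at the bonds: by bond order is meant the Wiberg bond order in the IAO basis, by charge the IAO charge, at B3LYP-D3(BJ)/def2-SVP. Follow the methoxy-bearing carbon at carbon path to its transition state. C5-C9 has covered 27% of the way to its product bond order at the transition state of the methoxy-bearing carbon at carbon path, and O4-C3 has covered 24% of the way to its product bond order. Now take the methoxy-bearing carbon at oxygen path to its own transition state. C5-C3 has covered 26% of the way to its product bond order at the transition state of the methoxy-bearing carbon at oxygen path, and O4-C9 has covered 14% of the way to its product bond order. Where do these saddle points stand along their paths? The transition state is early in both paths.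

How high, then, is each barrier? A note before the energies: what follows is electronic energy at ωB97M-V/def2-TZVP on geometries from B3LYP-D3(BJ)/def2-SVP in the gas phase wherever nothing else is named, with each barrier counted from the separated molecules. Set the two paths side by side, and from the methoxy-bearing carbon at carbon path to the methoxy-bearing carbon at oxygen path the barrier in electronic energy above the separated molecules at ωB97M-V/def2-TZVP//B3LYP-D3(BJ)/def2-SVP in the gas phase goes down by 5.4 kcal/mol, from 14.1 kcal/mol to 8.7 kcal/mol. As for the fork you started from, the methoxy-bearing carbon at oxygen path is favoured over the methoxy-bearing carbon at carbon path, of the paths computed. You can also read the two barriers at the level used for the geometries: the barrier in electronic energy above the separated molecules at B3LYP-D3(BJ)/def2-SVP in the gas phase on the methoxy-bearing carbon at carbon path, 9.6 kcal/mol, is higher than that on the methoxy-bearing carbon at oxygen path, 4.2 kcal/mol. And the two products? The reaction energy in electronic energy between the separate, relaxed molecules of the two sides at ωB97M-V/def2-TZVP//B3LYP-D3(BJ)/def2-SVP in the gas phase on the methoxy-bearing carbon at carbon path, -51.7 kcal/mol, is higher than that on the methoxy-bearing carbon at oxygen path, -58.6 kcal/mol.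

Now look inside the transition states, atom by atom. Start at C5, the end of the chain that carries the cyano group: the charge on C5 at the transition state of the methoxy-bearing carbon at carbon path, -0.06 e, is more negative than that at the transition state of the methoxy-bearing carbon at oxygen path, -0.02 e. Next come the two carbons of the old double bond. The calculation has C9 with a charge of 0.05 e at the transition state of the methoxy-bearing carbon at carbon path, beside C3 with a charge of -0.11 e. The same two atoms appear as C9 with a charge of 0.09 e at the transition state of the methoxy-bearing carbon at oxygen path, beside C3 with a charge of -0.18 e. Then O4, the other end of the chain: the charge on O4 at the transition state of the methoxy-bearing carbon at carbon path, -0.26 e, is more positive than that at the transition state of the methoxy-bearing carbon at oxygen path, -0.32 e.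

Does the barrier go along with the charge on O4 at the transition state here?

In this pair the lower barrier in electronic energy above the separated molecules at ωB97M-V/def2-TZVP//B3LYP-D3(BJ)/def2-SVP in the gas phase goes with the more negative charge on O4 at the transition state.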